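A: Take the two aldehydes as drawn. In `C[CH2:8][O:4][CH2:9][CH:7]=[O:1]` the carbon C8, bonded to O4, carries a methyl group and H8. C9 sits between O4 and C7, and C7 bears the carbonyl oxygen O1. In `COCC=O` a hydrogen stands in place of that methyl group, and nothing else differs.

B: So the changed group sits on a reacting atom?

A: Yes. C8 gives up H8, and the methyl group stands directly on C8.

B: Which bonds change?

A: O1-H8 forms. C8-H8 breaks and O4-C9 breaks. C8-O4 rises to a double bond, C9-C7 rises to a double bond, and C7-O1 drops to a single bond. The reacting atoms form a ring of six atoms at the transition state.

B: What comes off?

A: The C8 end leaves as `CC=O` in the methyl member and as `C=O` in the hydrogen member. The other end leaves as the enol `C=CO` in both.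

B: What would one expect from the structures alone?

A: The forecaster reasoned that C8 would take on electron-deficient, carbonyl-like character during the flight of H8. A methyl group on C8 should stabilize that character. The C8-H8 bond should also stretch more easily on a carbon that carries a methyl group. The forecaster argued that the methyl group would also help the forming carbonyl product. The forecaster concluded that the methyl member would have the lower barrier, and it guessed the size of the gap. Unless something else is named, an energy here is an electronic energy at ωB97M-V/def2-TZVP on geometries from B3LYP-D3(BJ)/def2-SVP in the gas phase, and a barrier is counted from the minimum at the reactant end of the path. Concerning the direction, the blind forecast that the methyl member would have the lower barrier holds: the barrier in electronic energy above the minimum at the reactant end of the path at ωB97M-V/def2-TZVP//B3LYP-D3(BJ)/def2-SVP in the gas phase for the hydrogen member, 62.2 kcal/mol, is higher than that for the methyl member, 60.7 kcal/mol. The blind forecast of 2.5 kcal/mol for the gap by which the methyl member would lie below the other, both barriers taken in electronic energy above the minimum at the reactant end of the path at ωB97M-V/def2-TZVP//B3LYP-D3(BJ)/def2-SVP in the gas phase, came out 1.0 kcal/mol too large, which counts as a hit.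

B: How do the two barriers stand to each other?

A: The barrier in electronic energy above the minimum at the reactant end of the path at ωB97M-V/def2-TZVP//B3LYP-D3(BJ)/def2-SVP in the gas phase of the methyl member lies 1.5 kcal/mol below that of the hydrogen member.

B: Now each transition state. Begin at the changed group: how far has C8-H8 come against O4-C9?

A: The bond orders are of Wiberg's kind, in the IAO basis and the charges are IAO charges, at B3LYP-D3(BJ)/def2-SVP. C8-H8 and O4-C9 are about equally far along at the transition state of the methyl member. At the transition state of the hydrogen member, C8-H8 and O4-C9 are about equally far along.

B: And the distances, and the charges on the other reacting atoms?

A: The two members are about the same in the O1-H8 distance, the C8-H8 distance, the O4-C9 distance, the charge on H8, the charge on O4, the charge on C9 and the charge on O1, all at the transition state.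

B: That leaves C8, the atom that carries the change. What charge does it have?

A: The charge on C8 at the transition state of the hydrogen member, -0.13 e, is more negative than that at the transition state of the methyl member, 0.02 e.

B: Where on the path does the saddle point stand?

A: The transition state is central in both members.

B: And where does the step end?

A: The reaction energy in electronic energy between the minima at the two ends of the path at ωB97M-V/def2-TZVP//B3LYP-D3(BJ)/def2-SVP in the gas phase for the methyl member, 2.0 kcal/mol, is lower than that for the hydrogen member, 9.7 kcal/mol.

B: Last, the barriers from the method that made the geometries?

A: The methyl end of the pair shows a 53.0 kcal/mol barrier in electronic energy above the minimum at the reactant end of the path at B3LYP-D3(BJ)/def2-SVP in the gas phase for the methyl member. Beside it stands a 54.6 kcal/mol barrier in electronic energy above the minimum at the reactant end of the path at B3LYP-D3(BJ)/def2-SVP in the gas phase for the hydrogen member.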